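How far along its path does the saddle point of this step lie, and where does that stand among steps of its class?

Begin at the reactant end of the path, before any bond has started to change, and read the step as drawn: `CC(C)Oc1cccc(-[n:9]2[n:4][n:8][c:6](C)[n:1]2)c1>>CC(C)Oc1cccc([N-:9][N+:1]#[C:6]C)c1.[N:8]#[N:4]`. The step drawn here, read from left to right, is a loss of dinitrogen from a 2,5-disubstituted tetrazole to a nitrile imine.

Look at the reactant on its own, `C[c:6]1[n:8][n:4][n:9](-c2cccc(OC(C)C)c2)[n:1]1`. Its ring has five atoms, four nitrogens and one carbon. Walk round it: N9 is bonded to N4, N4 to N8, N8 to C6, C6 to N1, and N1 back to N9. Now the groups. N9 bears the aryl ring, and on that ring an isopropoxy group sits meta to the carbon that carries N9. C6 bears a methyl group. N4, N8 and N1 bear nothing beyond their ring neighbours.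

Now take the bonds one at a time. C6-N8 breaks. N9-N4 breaks. These are the two ring bonds that hold N4 and N8 to the rest of the ring, so the pair leaves as `[N:8]#[N:4]` and the ring opens. No new pair of atoms becomes bonded here: every bond of the products joins atoms that are neighbours already in the reactant. N4-N8 stays, drawn as a ring bond on the left and as the triple bond of dinitrogen on the right. C6-N1 stays too, drawn as a ring bond on the left and as a triple bond on the right.

What remains is `C[C:6]#[N+:1][N-:9]c1cccc(OC(C)C)c1`, an open chain. Read along it from the aryl ring: N9 holds a formal negative charge and still bears the aryl ring; N1 is still bonded to N9 and holds a formal positive charge; then comes C6, still bearing its methyl group. The reactant on the left is one neutral ring, and on the right stand an open chain with two formal charges and a separate molecule of dinitrogen.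

A bond's progress is the share made of its change in Wiberg bond order from end to end of the path; the energies, electronic, in the gas phase, at B3LYP-D3(BJ)/def2-SVP, count from the minimum at the reactant end of the path.

39.5 kcal/mol up to the saddle point, +18.5 kcal/mol from end to end of the path.

The saddle point in numbers: C6-N8 1.78 Å (bond order 0.54) and N9-N4 2.19 Å (bond order 0.31).

The 74 steps of its class, computed alike, have a median of 68% for how far the two breaking bonds have come at the saddle point, and eight of ten lie between 67% and 71%; here it is 68% on the mean: this step lies at that median.

Cut in two at their median reaction energy, +20.4 kcal/mol, these steps stand so: the less uphill half has its saddle points at a median of 68%, the other half at 69%: within a point of each other: in this class the two halves do not part; this step is of the less uphill half.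

Beside two other classes computed alike, from the most downhill on, each with its median reaction energy and the median of how far the bonds have come at its saddle points: an epoxidation of an alkene by a peracid (the Prilezhaev reaction), 120 steps: -52.6 kcal/mol, 28%; a 1,3-dipolar cycloaddition of an azide to an alkene, 434 steps: -21.0 kcal/mol, 35%; this step's class, 74 steps: +20.4 kcal/mol, 68%.

In this step's class the bonds have come within 3 points of the class's median in eight of ten or more of the steps: so much to allow for on a next step of the class.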